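In the reactant `C[CH:2](N)[NH:9][CH:5](O)[CH2:6]C`, the nitrogen N9 joins two carbon atoms that each carry a heteroatom. C2 bears a methyl group, an amino group and the hydrogen H2. C5 bears a hydroxyl group and the methylene carbon C6, which is the inner atom of an ethyl group. The products are `C/[C:2](N)=[NH+:9]/[CH-:5]O` and ethane, `C[CH3:6]`.

Reading the two sides against each other gives the bonds that change. C5-C6 breaks, which releases the ethyl group from the chain. C2-H2 breaks, and C6-H2 forms, so the hydrogen that leaves C2 ends on the departing ethyl carbon. C2-N9 rises to a double bond. As drawn, the product that keeps the nitrogen atoms carries a formal positive charge on N9 and a formal negative charge on C5, with the hydroxyl group still on C5 and the amino group still on C2. The whole change is written as one step: `C[CH:2](N)[NH:9][CH:5](O)[CH2:6]C>>C/[C:2](N)=[NH+:9]/[CH-:5]O.C[CH3:6]`.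

The saddle point of this step and the minima on both sides of it were optimised at B3LYP-D3(BJ)/def2-SVP. All other levels considered below are single points on these optimised structures. As to the conventions, the level is B3LYP-D3(BJ)/def2-SVP in the gas phase and the energies are given in electronic energy, unless something else is named; a barrier is counted from the minimum at the reactant end of the path.

Two questions are open. How far does the barrier of this one step differ when another level is applied to the same structures? And what does the dispersion term contribute at the level of the optimisation itself?

The dispersion term is taken up at once: at B3LYP-D3(BJ)/def2-SVP, in electronic energy, the D3(BJ) dispersion term moves the barrier, counted from the minimum at the reactant end of the path, by 0.5 kcal/mol, which counts as about the same. For the next level in the series, going from B3LYP-D3(BJ)/def2-SVP to M06-2X/def2-TZVP//B3LYP-D3(BJ)/def2-SVP, in electronic energy in the gas phase, raises the barrier, counted from the minimum at the reactant end of the path, by 9.5 kcal/mol. For the remaining one, going from B3LYP-D3(BJ)/def2-SVP to ωB97M-V/def2-TZVP//B3LYP-D3(BJ)/def2-SVP, in electronic energy in the gas phase, raises the barrier, counted from the minimum at the reactant end of the path, by 10.0 kcal/mol.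

With the shifts stated, the barriers themselves can be set side by side in the same order of levels: with the saddle point and the minima on both sides kept as optimised at B3LYP-D3(BJ)/def2-SVP, the barrier in electronic energy above the minimum at the reactant end of the path in the gas phase comes to 81.5 kcal/mol at B3LYP-D3(BJ)/def2-SVP, 81.9 kcal/mol at B3LYP/def2-SVP, 90.9 kcal/mol at M06-2X/def2-TZVP and 91.4 kcal/mol at ωB97M-V/def2-TZVP.

What of the energy difference between the two ends of the path? The optimisation level yields a reaction energy in electronic energy between the minima at the two ends of the path at B3LYP-D3(BJ)/def2-SVP in the gas phase that comes to 49.4 kcal/mol. Leaving out the dispersion term, one obtains a reaction energy in electronic energy between the minima at the two ends of the path at B3LYP/def2-SVP//B3LYP-D3(BJ)/def2-SVP in the gas phase that comes to 48.3 kcal/mol. The third level of the series has a reaction energy in electronic energy between the minima at the two ends of the path at M06-2X/def2-TZVP//B3LYP-D3(BJ)/def2-SVP in the gas phase that comes to 55.4 kcal/mol. The series closes with a reaction energy in electronic energy between the minima at the two ends of the path at ωB97M-V/def2-TZVP//B3LYP-D3(BJ)/def2-SVP in the gas phase that comes to 57.2 kcal/mol.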